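The reactant is an allyl vinyl ether with a tert-butyl group on the carbon that carries the ether oxygen; the product is an open-chain aldehyde with an alkene next to the tert-butyl group. The whole change is `CC(C)(C)[C@H:6]([O:4][CH:3]=[CH2:9])[CH:2]=[CH2:8]>>CC(C)(C)/[CH:6]=[CH:2]\[CH2:8][CH2:9][CH:3]=[O:4]`. As drawn, C9-C8 forms and O4-C6 breaks, and the reacting atoms form a ring of six atoms at the transition state, in the boat shape.

Bond by bond, the Wiberg order (IAO basis, at B3LYP-D3(BJ)/def2-SVP) at the reactant end of the path, then at the transition state, then at the product end: C9-C8 0.00, 0.28, 1.00; O4-C6 0.93, 0.34, 0.00; C3-O4 1.06, 1.43, 1.92; C6-C2 1.01, 1.37, 1.93; C9-C3 1.88, 1.52, 1.00; C2-C8 1.97, 1.56, 1.03. O4-C6 joins the ether oxygen to the carbon that holds the tert-butyl group, and C9-C8 joins the two terminal methylene carbons of the vinyl groups; in the calculation, among the bonds that form or break the one furthest along at the transition state is O4-C6, which breaks, at 63% of its change in bond order; the one least far along is C9-C8, which forms, at 28%. A synchronicity of 1 would mean that the bonds that form or break (C9-C8 and O4-C6) have all gone through the same share of their change in bond order at the transition state; it is 0.61, and the bonds that only change their order are not counted in it.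

Again reactant end, transition state, product end of the path: the labelled atoms' IAO charges, at B3LYP-D3(BJ)/def2-SVP, in e: C9 -0.37, -0.34, -0.28; C3 0.07, 0.15, 0.28; O4 -0.33, -0.45, -0.38; C6 0.10, 0.02, -0.13; C2 -0.15, -0.18, -0.16; C8 -0.29, -0.21, -0.24. O4 is the ether oxygen of the reactant, set between the vinyl carbon C3 and the carbon C6, and it is the carbonyl oxygen of the aldehyde in the product; among the labelled atoms O4 has become more negative by 0.12 e on the way to the transition state, more than any other. Of the whole shift in charge on the labelled atoms about half lies before the transition state. The Wiberg orders of an atom's own changing bonds, summed at the reactant end of the path, then at the transition state, then at the product end: O4 (O4-C6 and C3-O4): 1.99, 1.77, 1.92, with its lowest value at the transition state.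

For this step, from the allyl vinyl ether to the boat-shaped ring of six reacting atoms, the computed result is a barrier in electronic energy above the reactant at its lowest located minimum at ωB97M-V/def2-TZVP//B3LYP-D3(BJ)/def2-SVP in the gas phase that comes to 41.1 kcal/mol.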